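In `CC(C)/[CH:2]=[S+:8]/[O-:1].Clc1ccc([C:3]#[CH:9])cc1>>CC(C)[C@H:2]1[S:8][O:1][C:3](c2ccc(Cl)cc2)=[CH:9]1`, two bonds have to be made, C2-C9 and O1-C3, and none is broken outright: C2-S8 drops to a single bond, and C9-C3, drawn as a triple bond on the left, is drawn as a double bond on the right. As drawn, from left to right, this step is a 1,3-dipolar cycloaddition of a sulfine (a thiocarbonyl oxide) to an alkyne. C2 carries the isopropyl group and one hydrogen, C3 carries the chlorophenyl ring, and C9 is the terminal alkyne carbon with its hydrogen. As drawn, S8 bears a formal positive charge and O1 a formal negative one; the product shows neither charge. Its ring has five members, running C2, S8, O1, C3, C9, and the double bond of that ring lies between C3 and C9. At the saddle point, the reacting atoms form a ring of five atoms.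

The saddle point and the minima on both sides were optimised at B3LYP-D3(BJ)/def2-SVP; M06-2X/6-311+G(d,p) and M06-2X/def2-TZVP enter as single points on those geometries. How high is the barrier at each of the three levels? What does the reaction energy come to at each? And how far does each single point stand from the geometry's own level?

What follows is electronic energy at B3LYP-D3(BJ)/def2-SVP in the gas phase wherever nothing else is named, with each barrier counted from the separated molecules. The ring closure faces a 9.4 kcal/mol barrier in electronic energy above the separated molecules at B3LYP-D3(BJ)/def2-SVP in the gas phase. The next calculation, a single point, gives a 15.5 kcal/mol barrier in electronic energy above the separated molecules at M06-2X/6-311+G(d,p)//B3LYP-D3(BJ)/def2-SVP in the gas phase. The remaining single point gives a 20.5 kcal/mol barrier in electronic energy above the separated molecules at M06-2X/def2-TZVP//B3LYP-D3(BJ)/def2-SVP in the gas phase.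

Now the whole step, from the two reactants to the ring. The optimised minima lead to a reaction energy in electronic energy between the separate, relaxed molecules of the two sides at B3LYP-D3(BJ)/def2-SVP in the gas phase that comes to -67.2 kcal/mol. The next single point yields a reaction energy in electronic energy between the separate, relaxed molecules of the two sides at M06-2X/6-311+G(d,p)//B3LYP-D3(BJ)/def2-SVP in the gas phase that comes to -64.0 kcal/mol. The remaining one yields a reaction energy in electronic energy between the separate, relaxed molecules of the two sides at M06-2X/def2-TZVP//B3LYP-D3(BJ)/def2-SVP in the gas phase that comes to -53.8 kcal/mol.

Back at the saddle point, the two single points can each be placed beside the barrier of the geometry's own level. For the first of them, set against B3LYP-D3(BJ)/def2-SVP, M06-2X/6-311+G(d,p)//B3LYP-D3(BJ)/def2-SVP raises the barrier, counted from the separated molecules, by 6.1 kcal/mol, both in electronic energy in the gas phase. For the second, set against B3LYP-D3(BJ)/def2-SVP, M06-2X/def2-TZVP//B3LYP-D3(BJ)/def2-SVP raises the barrier, counted from the separated molecules, by 11.1 kcal/mol, both in electronic energy in the gas phase.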